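How far along its path does the saddle point lie when `FC(F)(F)[C:9](/[CH:5]=[CH:6]\[CH:4]=[CH2:3])=[CH2:2]>>FC(F)(F)[C:9]1=[CH:5][CH:6]=[CH:4][CH2:3][CH2:2]1` closes its ring?

Start with the bonds that have to be made and broken. C3-C2 forms: this is the new bond, and it joins the two ends of the chain. C4-C6 rises to a double bond, and C5-C9 rises to a double bond. C3-C4 drops to a single bond, C6-C5 drops to a single bond, and C9-C2 drops to a single bond. So one bond forms, none breaks, and the other five change their order.

The step drawn here, read from left to right, is a 6 pi electrocyclic ring closure.

Now take the two structures in turn, reading the atoms along the chain. The reactant `[CH2:3]=[CH:4]/[CH:6]=[CH:5]\[C:9](=[CH2:2])C(F)(F)F` is an open-chain triene of six carbons. Walk along it from one end: C2 is a methylene end, doubly bonded to C9; C9 is singly bonded to C5; C5 is doubly bonded to C6; C6 is singly bonded to C4; C4 is doubly bonded to C3, and C3 is the other methylene end. Three double bonds alternate with two single bonds. The double bond C6-C5 in the middle is drawn cis, with C9 and C4 on the same side of it.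

The product `FC(F)(F)[C:9]1=[CH:5][CH:6]=[CH:4][CH2:3][CH2:2]1` is a cyclohexadiene, a six-membered ring of carbon atoms with two double bonds. Going round it from C9 gives C5, C6, C4, C3, C2 and back to C9. C9 and C5 share a double bond, as do C6 and C4, while C3 and C2 are two neighbouring methylene members of the ring.

What does the step carry at its reacting atoms? The one substituent is the trifluoromethyl group, and it stands on C9. C9 is the direct neighbour of C2, which is one end of the new bond C3-C2. The group stays on C9 in the product, where C9 is a ring carbon of a double bond. C3 and C2, the atoms that meet, bear two hydrogens each and no other group. C4, C5 and C6 bear one hydrogen each.

Energies are electronic, at B3LYP-D3(BJ)/def2-SVP in the gas phase, counted from the minimum at the reactant end of the path; how far a bond has come means the share made of its change in Wiberg bond order between the path's two ends. 19.7 kcal/mol is the barrier, -27.3 kcal/mol the reaction energy. At the saddle point C3-C2 measures 2.26 Å (bond order 0.42). The forming bond has come 41% of its way at the saddle point; the 174 steps of its class computed alike show a median of 40%, eight of ten between 37% and 41%: this step lies at the upper edge of that span, within a point of its end. Cut in two at their median reaction energy, -22.7 kcal/mol, these steps part so: the more downhill half has its saddle points at a median of 41%, the other half at 39%: 2 points apart, the more downhill half the further along, but step by step the tie is weak (a correlation of -0.45 between reaction energy and progress; short of -0.50): in this class the two halves do not part clearly; this step is of the more downhill half. Its class beside two others computed alike, in the order of their median reaction energies; each gives that median and the median of how far the bonds have come at the saddle points: 57 steps of the kind a 1,3-dipolar cycloaddition of an azomethine imine to an alkyne: -58.7 kcal/mol, 24%; this step's own class, 174 steps: -22.7 kcal/mol, 40%; 54 steps of the kind an ester pyrolysis (syn elimination of an acid from a carboxylic or carbonic ester): +9.6 kcal/mol, 53%. On a next step of this step's class allow for 3 points to either side of the class's median: eight of ten or more of its steps lie within that.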